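`N#Cc1ccc([C:7]#[N+:6][CH2-:5])cc1.CC[C:9](C(F)(F)F)=[O:2]`

Let me start with what stays put. Both reactions use the same ketone, `CC[C:9](C(F)(F)F)=[O:2]`. Its carbonyl carbon C9 carries an ethyl group and a trifluoromethyl group, and O2 is double-bonded to it. Both reactions also use the same three-atom chain on the other molecule: C7 is triply bonded to N6, and N6 is bonded to the methylene end C5. N6 carries the formal positive charge and C5 the formal negative one.

I write out the whole reaction once, for the cyano case: `N#Cc1ccc([C:7]#[N+:6][CH2-:5])cc1.CC[C:9](C(F)(F)F)=[O:2]>>CC[C@:9]1(C(F)(F)F)[C:7](c2ccc(C#N)cc2)=[N:6][CH2:5][O:2]1`. Now I read the bonds off it. C7-C9 forms. C5-O2 forms. C9-O2 drops to a single bond, and C7-N6 drops to a double bond. The product holds a five-membered ring.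

Now the change. C7 carries a phenyl ring, and that ring has a group para to C7. In the 4-cyanophenyl member, `N#Cc1ccc([C:7]#[N+:6][CH2-:5])cc1`, that group is cyano. In the 4-bromophenyl member, `Brc1ccc([C:7]#[N+:6][CH2-:5])cc1`, it is bromine. C7 is an atom that takes on a new bond, and the ring carbon attached to it is a neighbour of that atom. The varied group sits on neither a reacting atom nor a neighbour of one. That leaves me two questions. What does this one swap do to the barrier? And what does it do at the reacting atoms?

The barrier comes first. What follows is electronic energy at ωB97M-V/def2-TZVP on geometries from B3LYP-D3(BJ)/def2-SVP in the gas phase, with each barrier counted from the separated molecules, wherever nothing else is named. With that settled, I put the two members side by side. Going from the 4-bromophenyl member to the 4-cyanophenyl member raises the barrier in electronic energy above the separated molecules at ωB97M-V/def2-TZVP//B3LYP-D3(BJ)/def2-SVP in the gas phase by 1.6 kcal/mol, from -5.6 kcal/mol to -4.0 kcal/mol.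

I turn to the transition state of each member. My starting point is C7-C9, the new bond on the carbon that carries the ring, and I set it against C5-O2. Which of the two has come further in each member? Bond orders are Wiberg bond orders in the IAO basis and charges are IAO charges, at B3LYP-D3(BJ)/def2-SVP. I take the cyano case. C7-C9 is further along than C5-O2 at the transition state of the 4-cyanophenyl member. Now the bromine case. C7-C9 is further along than C5-O2 at the transition state of the 4-bromophenyl member. Where on the path does each transition state sit? The transition state is early in both members.

Next I go through the reacting atoms C7, C5, C9 and O2 one by one, and I check how evenly the new bonds grow. Side by side, the two members are about the same in the mean share of their change in bond order that the two forming bonds have made, the charge on C7, the charge on C5, the charge on C9, the charge on O2 and the synchronicity, all at the transition state.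

Where does the step end? Each member closes its ring. The reaction energy in electronic energy between the separate, relaxed molecules of the two sides at ωB97M-V/def2-TZVP//B3LYP-D3(BJ)/def2-SVP in the gas phase for the 4-bromophenyl member, -64.4 kcal/mol, and that for the 4-cyanophenyl member, -64.6 kcal/mol, are about the same.

One look back at the barrier remains, this time with the energies from the method that gave the geometries. The barrier in electronic energy above the separated molecules at B3LYP-D3(BJ)/def2-SVP in the gas phase for the 4-bromophenyl member, -8.6 kcal/mol, is lower than that for the 4-cyanophenyl member, -6.4 kcal/mol.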